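`C[C:8]1=[CH:9][CH2:2][S:1](=O)(=O)[CH2:5][CH:3]=[C:7]1C1OCCO1>>C/[C:8]([CH:9]=[CH2:2])=[C:7](\C1OCCO1)[CH:3]=[CH2:5].O=[S:1]=O`

`C[C:8]1=[CH:9][CH2:2][S:1](=O)(=O)[CH2:5][CH:3]=[C:7]1C(F)F>>C/[C:8]([CH:9]=[CH2:2])=[C:7](\C(F)F)[CH:3]=[CH2:5].O=[S:1]=O`

The pair shown is made of two reactions of a single class: from left to right as drawn, a cheletropic loss of sulfur dioxide from a 2,7-dihydrothiepine 1,1-dioxide to a hexa-1,3,5-triene whose middle double bond is cis along the chain each time.

The single change between the two reactions is the group on C7: the 1,3-dioxolan-2-yl member carries a 1,3-dioxolan-2-yl group there, and the difluoromethyl member carries a difluoromethyl group. The left-hand side of each reaction is one molecule, a seven-membered ring that contains a sulfur atom bearing two oxygen atoms. The right-hand side is two molecules: an open carbon chain and sulfur dioxide. In both reactions, C2-S1 and C5-S1 break. The ring is gone on the right-hand side, S1 is bonded to its two oxygen atoms alone, and C2 and C5 are methylene ends of the chain. C2-C9, C8-C7 and C3-C5 are single bonds on the left-hand side and double bonds on the right-hand side. C9-C8 and C7-C3 are double bonds on the left-hand side and single bonds on the right-hand side. On both sides of both reactions, the changed group stands on C7. This places it on an atom of C8-C7 and of C7-C3, two bonds whose drawn order changes. C7 has no bond to S1. Along the ring, C3 lies between C7 and C5, while C8 and C9 lie between C7 and C2.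

The level B3LYP-D3(BJ)/def2-SVP and electronic energy are common to the four reaction energies; both reaction energies are defined alike: the difference between the separate, relaxed molecules of the two sides, with the left-hand side subtracted; in the solvent model no structure is relaxed again: reactants and products stand as optimised in the gas phase; which member has the lower, that is the more negative, reaction energy is said only for differences above 1.0 kcal/mol.

The 1,3-dioxolan-2-yl member's reaction energy in the gas phase amounts to 20.0 kcal/mol, the difluoromethyl member's to 18.0 kcal/mol: a difference of 2.0 kcal/mol, and the difluoromethyl member lies lower.

Taken in a conductor-like polarizable continuum model of toluene, the reaction energy is 22.0 kcal/mol in the 1,3-dioxolan-2-yl member's case and 19.6 kcal/mol in the difluoromethyl member's: the difluoromethyl member is lower in reaction energy by 2.4 kcal/mol.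

The difluoromethyl member's reaction energy less the 1,3-dioxolan-2-yl member's equals the energy of an exchange on paper, in which the difluoromethyl member's reaction runs forwards and the 1,3-dioxolan-2-yl member's backwards.

The step from the gas phase to the conductor-like model of toluene changes the reaction energy of the 1,3-dioxolan-2-yl member by +2.0 kcal/mol and that of the difluoromethyl member by +1.6 kcal/mol; the difference was -2.0 kcal/mol and becomes -2.4 kcal/mol: a change of 0.4 kcal/mol.

Within the class (128 counted pairs from 92 reactions), a pair's difference changes by a median of 0.2 kcal/mol, against 1.6 kcal/mol for a reaction energy alone, both as sizes; in eight pairs out of ten the change is 0.4 kcal/mol or less; a lower member can be named in the gas phase in 82 pairs: in the conductor-like model of toluene the same member is lower in 75, the other in none, and the call is too close in 7; this pair was itself counted.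

If a further pair from the class is to be judged, estimate the difference in the conductor-like model of toluene by the one in the gas phase; eight times out of ten the two lie within 0.4 kcal/mol; the lower member stays the lower in 75 of 82 pairs that can be ranked; the 0.2 kcal/mol of a difference compares with 1.6 kcal/mol for a reaction energy on its own: at least double; whether the continuum model is right in itself, these counts do not say.

For this pair the rule is off by 0.4 kcal/mol, a miss within the 0.4 kcal/mol that covers eight pairs in ten; in the gas phase as in the conductor-like model of toluene, the lower reaction energy belongs to the difluoromethyl member.

How often such an estimate holds was counted on some computed cases of the class; for further cases it may hold less often.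

The gas-phase reaction energies are better taken from ωB97M-V/def2-TZVP, which on the same geometries gives +27.0 kcal/mol for the 1,3-dioxolan-2-yl member and +26.3 kcal/mol for the difluoromethyl member. By those values the two reaction energies are too close to rank.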